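The forecaster had the structures, the bonds that change, the level and the medium before it, and no number of the calculation. The step as drawn reads `C[B:9](C)[O:7][CH:6]=[CH2:5].FC[CH:1]=[O:4]>>C[B:9](C)[O:4][C@@H:1](CF)[CH2:5][CH:6]=[O:7]`. The step drawn here, read from left to right, is an aldol addition of a boron enolate to an aldehyde over a ring of six in which boron passes from the enolate's oxygen to the aldehyde's. Partner A is `[CH2:5]=[CH:6][O:7][B:9](C)C`, which bears C5, C6, O7 and B9, and partner B is `[O:4]=[CH:1]CF`, which bears C1 and O4.

Partner A carries a carbon-carbon double bond between C5 and C6, and C6 holds O7, which is bonded to B9 with its two methyl groups. Partner B is an aldehyde: C1 is double-bonded to O4 and bears a hydrogen and a fluoromethyl group. Reading the drawing from left to right, C5-C1 forms and B9-O4 forms, while O7-B9 breaks. C6-O7 rises to a double bond, C5-C6 drops to a single bond and O4-C1 drops to a single bond. The drawn product has B9 on O4 and a new aldehyde group at C6. Going round the atoms C1, O4, B9, O7, C6 and C5 gives a ring of six atoms.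

From these structures the forecaster reasoned that the compact dimethylboron unit would polarise the aldehyde by binding at O4. It reasoned that the fluoromethyl group would make C1 more electrophilic and that this should ease the carbon-carbon bond formation. The forecaster expected the carbon-carbon bond to be the main event and to be well developed at the saddle point. It reasoned that the fluorinated aldehyde should be a good acceptor and that this should draw C5 and C1 closer together there. The transfer of boron was expected to lag, with O7-B9 lengthened but clearly still bonded. The forecaster reasoned that the step should release energy, since a strong carbon-carbon bond would form and the boron-oxygen bond gained would be of similar strength to the one lost. It concluded that the transition state should be early. The forecaster assumed that forming the complex would already have paid the entropy and that the fluorine would help the barrier along.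

In the optimised structure the six atoms of the ring lie roughly as in the chair form of cyclohexane. Against a C5-C1 distance of 1.52 Å at the product end of the path, the optimised saddle point has a C5-C1 distance of 2.47 Å at the transition state. The forecast of 2.10 Å for C5-C1 is 0.37 Å shorter than the calculated value. The breaking boron-oxygen bond starts out with an O7-B9 distance of 1.38 Å at the reactant end of the path and reaches an O7-B9 distance of 1.49 Å at the transition state. The forecast of 1.60 Å for O7-B9 is 0.11 Å longer than the calculated value and counts as a hit. The forming bond to O4 has a B9-O4 distance of 1.64 Å and ends with a B9-O4 distance of 1.37 Å at the product end of the path. B9-O4 at the transition state, 1.64 Å, is longer than O7-B9, 1.49 Å.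

For the question of how far each bond has come, charges are IAO charges and bond orders are Wiberg bond orders in the IAO basis. The saddle point carries a C5-C1 bond order of 0.20 at the transition state, a B9-O4 bond order of 0.60 and an O7-B9 bond order of 0.82. Elsewhere in the ring it shows a C6-O7 bond order of 1.24, a C5-C6 bond order of 1.61 and an O4-C1 bond order of 1.56. Expressed as progress, C5-C1 has covered 20% of the way to its product bond order, B9-O4 has covered 48% of the way to its product bond order, and O7-B9 has covered 28% of the way to its product bond order. B9-O4 is further along than C5-C1 at the transition state, and at the transition state, B9-O4 is further along than O7-B9. By this measure, the blind forecast that the transfer of boron would lag behind the carbon-carbon bond formation does not hold. The three forming and breaking bonds have made 32% of their change in bond order on average at the transition state. The blind forecast that the transition state would be early holds: this is an early transition state.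

The orbitals of the two partners come next, and the calculation places the HOMO of partner A at -6.9 eV at B3LYP-D3(BJ)/def2-SVP and the LUMO of partner B at -1.3 eV at B3LYP-D3(BJ)/def2-SVP. The gap from the HOMO of partner B to the LUMO of partner A at B3LYP-D3(BJ)/def2-SVP, 7.5 eV, is larger than the gap from the HOMO of partner A to the LUMO of partner B at B3LYP-D3(BJ)/def2-SVP, 5.5 eV. Between the two partners, partner A has taken up 0.15 e of charge at the transition state, and partner B has given up 0.15 e of charge at the transition state.

For the energies, energies are given in free energy (low modes after Grimme, 1 atm) at B3LYP-D3(BJ)/def2-SVP in the gas phase, unless something else is named, and a barrier is counted from the complex of the two partners. Over the whole step the calculation arrives at a reaction energy in free energy (low modes after Grimme, 1 atm) between the minima at the two ends of the path at B3LYP-D3(BJ)/def2-SVP in the gas phase that comes to -21.6 kcal/mol. The electronic distortion energy of partner A at B3LYP-D3(BJ)/def2-SVP in the gas phase, 28.6 kcal/mol, is larger than that of partner B, 3.8 kcal/mol. The distorted partners meet with an electronic interaction energy of -34.1 kcal/mol between the two distorted partners at the transition state at B3LYP-D3(BJ)/def2-SVP in the gas phase.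

The climb itself is evaluated in several ways. One evaluation yields a barrier in free energy (low modes after Grimme, 1 atm) above the complex of the two partners at B3LYP/6-31G(d)//B3LYP-D3(BJ)/def2-SVP in the gas phase that comes to 11.5 kcal/mol. A second yields a barrier in free energy (low modes after Grimme, 1 atm) above the complex of the two partners at PBE0-D3(BJ)/def2-SVP//B3LYP-D3(BJ)/def2-SVP in the gas phase that comes to 6.2 kcal/mol. A third yields a barrier in free energy (low modes after Grimme, 1 atm) above the complex of the two partners at ωB97M-V/def2-TZVP//B3LYP-D3(BJ)/def2-SVP in the gas phase that comes to 11.8 kcal/mol. The reference evaluation yields a barrier in free energy (low modes after Grimme, 1 atm) above the complex of the two partners at B3LYP-D3(BJ)/def2-SVP in the gas phase that comes to 8.8 kcal/mol. The blind forecast of 12.0 kcal/mol for the barrier in free energy (low modes after Grimme, 1 atm) above the complex of the two partners at B3LYP-D3(BJ)/def2-SVP in the gas phase lies 3.2 kcal/mol over the calculated value.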